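Two reactions for the notes: `CC(C)(C)/[C:8](C)=[S+:7]/[O-:9].FC(F)(F)[C:6]#[C:3]C(F)(F)F>>CC(C)(C)[C@@:8]1(C)[S:7][O:9][C:3](C(F)(F)F)=[C:6]1C(F)(F)F` and `CCC/[C:8](C)=[S+:7]/[O-:9].FC(F)(F)[C:6]#[C:3]C(F)(F)F>>CCC[C@@:8]1(C)[S:7][O:9][C:3](C(F)(F)F)=[C:6]1C(F)(F)F`.

The pair shown is made of two reactions of a single class: from left to right as drawn, a 1,3-dipolar cycloaddition of a sulfine (a thiocarbonyl oxide) to an alkyne each time.

Same in both: the alkyne on the left-hand side, with its C6-C3 triple bond and a trifluoromethyl group on each of those two carbons, and the core of the sulfine, where C8 is double-bonded to S7 and carries a methyl group, and S7 carries O9. S7 has a formal plus charge and O9 a formal minus charge. Each left-hand side is these two separate molecules. Each right-hand side is one neutral molecule with a five-membered ring, running C8, S7, O9, C3, C6 and back to C8.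

For both members, two bonds are new on the right-hand side: C8-C6 and O9-C3. No bond is gone from the drawing altogether. C8-S7 drops to a single bond. C6-C3 is a triple bond on the left-hand side and a double bond on the right-hand side. The formal charges on S7 and O9 are gone.

Now the one change. The tert-butyl member has a tert-butyl group on C8, joined through a carbon that carries three methyl groups. The propyl member has a propyl group on C8, an unbranched chain of three carbons joined through its methylene end. On the left-hand side this group stands directly on C8, one end of the C8-S7 double bond. On the right-hand side it stands directly on that same atom, now a ring carbon holding the new C8-C6 bond.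

Gas phase and electronic energy are common to the four reaction energies; reactants and products keep the structures optimised at B3LYP-D3(BJ)/def2-SVP, at whichever level their energy is computed; for both members the reaction energy is taken between the separate, relaxed molecules of the two sides, right-hand side less left-hand side; two reaction energies within 1.0 kcal/mol of each other are too close to call; otherwise the more negative one is named as the lower.

The tert-butyl member's reaction energy at B3LYP/def2-SVP amounts to -54.1 kcal/mol, the propyl member's to -56.4 kcal/mol, so that the propyl member lies 2.3 kcal/mol lower.

At B3LYP-D3(BJ)/def2-SVP the reaction energy of the tert-butyl member is -66.0 kcal/mol and that of the propyl member -65.6 kcal/mol: a difference of 0.4 kcal/mol, too close to call.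

On paper, the propyl member's reaction forwards and the tert-butyl member's backwards add up to an exchange, whose energy is the propyl member's reaction energy less the tert-butyl member's.

Between B3LYP/def2-SVP and B3LYP-D3(BJ)/def2-SVP the shifts in reaction energy are -11.9 kcal/mol for the tert-butyl member, -9.2 kcal/mol for the propyl member; the difference between the two changes by 2.7 kcal/mol, from -2.3 kcal/mol to +0.4 kcal/mol.

The count for this class covers 566 pairs built from 461 reactions: a reaction energy shifts by 8.4 kcal/mol in the median, a difference by 0.7 kcal/mol (sizes only); eight in ten differences change by 1.3 kcal/mol at most; a lower member is named at B3LYP/def2-SVP in 429 pairs; at B3LYP-D3(BJ)/def2-SVP that member stays lower in 390, gives way in 1, and the call is too close in 38; this pair is part of that count.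

On a further pair from this class, estimate the difference at B3LYP-D3(BJ)/def2-SVP by the one at B3LYP/def2-SVP; eight times out of ten the two lie within 1.3 kcal/mol; of the 429 ranked pairs the ranking survives in 390; the 0.7 kcal/mol of a difference compares with 8.4 kcal/mol for a reaction energy on its own: at least double; whether either level is right in itself, these counts do not say.

This pair's own difference changes by 2.7 kcal/mol between the two settings, outside the rule's 1.3 kcal/mol; at B3LYP/def2-SVP the lower reaction energy belongs to the propyl member; at B3LYP-D3(BJ)/def2-SVP the call is too close.

How often such an estimate holds was counted on some computed cases of the class; for further cases it may hold less often.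

A basis as small as def2-SVP describes oxidised sulfur poorly. B3LYP-D3(BJ)/def2-SVP puts the reaction energies too low: on the same geometries ωB97M-V/def2-TZVP gives -54.1 kcal/mol for the tert-butyl member and -54.3 kcal/mol for the propyl member.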